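On seeing `COC(=O)[C:8]#[N+:2][N-:3]C.COC(=O)OC[C:1]#[CH:5]>>COC(=O)OC[c:1]1[c:8](C(=O)OC)[n:2][n:3](C)[cH:5]1`, the forecaster thought of a ring closing between two molecules. As drawn, from left to right, this step is a 1,3-dipolar cycloaddition of a nitrile imine to an alkyne. Partner A is `C[N-:3][N+:2]#[C:8]C(=O)OC`, which bears N2, N3 and C8, and partner B is `[CH:5]#[C:1]COC(=O)OC`, which bears C1 and C5. Two bonds form, C8-C1 and N3-C5, and C8, N2, N3, C5 and C1 end up in the five-membered ring of the product. The ester group stands on C8, the methyl group on N3 and the methylene with its carbonate group on C1, while C5 carries a hydrogen.

What should the two new bonds look like at the transition state? The forecaster reasoned that the ester group would make C8 the electrophilic end of the dipole. It reasoned that C8 should also have the larger frontier-orbital coefficient, so C8-C1 should be the shorter of the two forming bonds, with N3-C5 the longer.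

And what should the climb cost? The forecaster argued that the new bond from C8 would go to the less reactive alkyne carbon C1. It expected that pairing to raise the barrier somewhat.

Where on the path should the transition state lie? The forecaster judged that the forming bonds would still be long there and that the new ring would be only partly developed. It concluded that the transition state would be central.

The calculation now takes over, beginning with the energy. Barriers are counted from the complex of the two partners; unless something else is named they are given in free energy (low modes after Grimme, 1 M), in the gas phase, at ωB97M-V/def2-TZVP//B3LYP-D3(BJ)/def2-SVP. The whole step comes with a reaction energy of -105.6 kcal/mol in free energy (low modes after Grimme, 1 M) between the minima at the two ends of the path at ωB97M-V/def2-TZVP//B3LYP-D3(BJ)/def2-SVP in the gas phase. The way up can be split between the partners. Of the two, the electronic distortion energy of partner B at B3LYP-D3(BJ)/def2-SVP in the gas phase, 4.8 kcal/mol, is smaller than that of partner A, 10.9 kcal/mol. The 10.9 kcal/mol of electronic energy to distort partner A, the 4.8 kcal/mol of electronic energy to distort partner B and the electronic interaction energy of -13.6 kcal/mol between them add up to the barrier of 2.1 kcal/mol in electronic energy above the separated molecules at B3LYP-D3(BJ)/def2-SVP in the gas phase. The calculation puts the step at a 12.6 kcal/mol barrier in free energy (low modes after Grimme, 1 M) above the complex of the two partners at ωB97M-V/def2-TZVP//B3LYP-D3(BJ)/def2-SVP in the gas phase. The blind forecast of 21.5 kcal/mol for the barrier in free energy (low modes after Grimme, 1 M) above the complex of the two partners at ωB97M-V/def2-TZVP//B3LYP-D3(BJ)/def2-SVP in the gas phase was 8.9 kcal/mol too high.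

Next comes the geometry of the saddle point. Of the two forming bonds, the optimised structure has C8-C1 at 2.37 Å at the transition state. The forecast of 2.22 Å for C8-C1 was 0.15 Å too short, which counts as a hit.

The other new bond appears in the same structure as N3-C5 at 2.41 Å. The forecast of 2.40 Å for N3-C5 was 0.01 Å too short, which counts as a hit. For comparison, the ring of the product closes with C8-C1 at 1.42 Å at the product end of the path and N3-C5 at 1.37 Å.

The last question is one of bonding, and here bond orders are Wiberg bond orders in the IAO basis and charges are IAO charges, at B3LYP-D3(BJ)/def2-SVP. The calculation finds C8-C1 with a bond order of 0.20 at the transition state and N3-C5 with a bond order of 0.19. The bonds inside the partners stand alongside them, with N2-N3 with a bond order of 1.55, C8-N2 with a bond order of 1.99 and C1-C5 with a bond order of 2.64. Charge moves as well: partner A has given up 0.03 e of charge at the transition state, and partner B has taken up 0.03 e of charge at the transition state. C8-C1 has covered 16% of the way to its product bond order at the transition state, and N3-C5 has covered 14% of the way to its product bond order. C8-C1 and N3-C5 are about equally far along at the transition state, with a synchronicity of 0.95 at the transition state. Along the path the bonds change in one stage. The two forming bonds have made 15% of their change in bond order on average at the transition state. The blind forecast that the transition state would be central does not hold: the transition state is early.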